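Which bonds are made and which are broken in `CCC[C:5]#[C:8][CH2:9][O:7][S:1]c1ccccc1>>CCC[C:5](=[C:8]=[CH2:9])[S@@:1](c1ccccc1)=[O:7]`, and what does each side look like?

C5-S1 has to be made and C9-O7 has to be broken. As drawn, from left to right, this step is a [2,3]-sigmatropic rearrangement of a propargylic sulfenate to an allenyl sulfoxide. On the left stands the sulfenate, in which S1 is bonded to O7 and to a phenyl ring, and O7 is bonded in turn to the methylene carbon C9. C9 is bonded to C8, and C8 is joined by a triple bond to C5, which carries an unbranched propyl chain. On the right stands the allenyl sulfoxide. Its new C5-S1 bond puts sulfur on C5, the carbon that holds the propyl chain, and C9 ends the allene as a methylene end with its two hydrogens and no oxygen. The C8-C9 bond is single on the left and double on the right, and C5-C8 is triple on the left and double on the right. O7 is bonded to sulfur alone in the product, by a bond drawn double where O7-S1 is drawn single in the reactant. S1 carries the phenyl ring, O7 and C5, and the product is drawn as one configuration at that sulfur.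

Only the level of the energy changes: the geometries are those of B3LYP-D3(BJ)/def2-SVP; the energies are electronic, in the gas phase; by reaction energy is meant the difference between the reactant and the product, each at its lowest located minimum. The reaction energy of this step is 8.6 kcal/mol at B3LYP-D3(BJ)/def2-SVP, 0.3 kcal/mol at ωB97M-V/def2-TZVP: a shift of -8.3 kcal/mol. For this class (89 counted steps), the same change of level shifts the reaction energy by -7.8 kcal/mol in the median, by -9.2 kcal/mol to -6.7 kcal/mol in eight of ten; this step, one of those counted, lies inside that span. As to a further step of the class, the class's rule gives its reaction energy at ωB97M-V/def2-TZVP as the one at B3LYP-D3(BJ)/def2-SVP less 7.8 kcal/mol, usually to within 1.4 kcal/mol, as far as that span reaches from the median; what the margin covers is the shift's spread among the counted steps, not the error of either level. Worked on this step, 8.6 kcal/mol less 7.8 kcal/mol makes 0.8 kcal/mol; at ωB97M-V/def2-TZVP the calculation gives 0.3 kcal/mol, a gap of 0.5 kcal/mol, inside the margin.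

How often such an estimate holds was counted on some computed cases of the class; for further cases it may hold less often.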